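The question: how high is the barrier of the step `C/[N:9]=[N+:7](\C)[N-:6]c1cccc(F)c1.Br[C:5]#[CH:2]>>C[N:9]1[N:7](C)[N:6](c2cccc(F)c2)[CH:2]=[C:5]1Br`, how long are the two new bonds at its transition state, and how far along the path does that transition state lie?

A forecaster could see the structures, the bonds that change, the level and the medium, but could see no number of the calculation. The step drawn here, read from left to right, is a 1,3-dipolar cycloaddition of an azimine to an alkyne. Partner A is `C/[N:9]=[N+:7](\C)[N-:6]c1cccc(F)c1`, which bears N6, N7 and N9, and partner B is `[CH:2]#[C:5]Br`, which bears C2 and C5. N6 bears the fluorophenyl group and the formal negative charge, N7 bears a methyl group and the formal positive charge, and N9 bears the other methyl group. C2 bears hydrogen and C5 bears bromine. Two bonds form, N9-C5 and N6-C2, and they close a ring of five atoms. In the product N9-N7 drops to a single bond, and the drawn triple bond C5-C2 becomes a double bond.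

The forecaster reasoned that N6 would be the more nucleophilic end of partner A because the negative charge sat there. The fluorophenyl group was thought to delocalise some of that charge. The forecaster judged that this would not offset the pull of the cationic N7. It reasoned that bromine would polarise partner B and make C2 the more electrophilic end. The forecaster expected C5 to be shielded and less electrophilic, and N9 was expected to be the less nucleophilic nitrogen. The forecaster concluded that the attack of N6 on C2 should dominate. N6-C2 should therefore be the more advanced of the two bonds at the transition state, and N9-C5 should remain clearly longer. The forecaster guessed a length for each of the two bonds from this picture. For the barrier the forecaster reasoned that partner A would have to bend and give up some delocalisation. Partner B would have to bend out of linearity, and that should cost energy as well. The forecaster expected the two new bonds to pay back enough to keep the transition state from being late. The bending needed in both partners should place the transition state in a central position along the path. The forecaster guessed one value for the barrier in enthalpy above the complex of the two partners.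

On the energy side, barriers are counted from the complex of the two partners; unless something else is named they are given in enthalpy, in the gas phase, at ωB97X-D/def2-TZVP//B3LYP-D3(BJ)/def2-SVP. The calculation arrives at a barrier of 21.8 kcal/mol in enthalpy above the complex of the two partners at ωB97X-D/def2-TZVP//B3LYP-D3(BJ)/def2-SVP in the gas phase. The blind forecast of 17.0 kcal/mol for the barrier in enthalpy above the complex of the two partners at ωB97X-D/def2-TZVP//B3LYP-D3(BJ)/def2-SVP in the gas phase came out 4.8 kcal/mol too low. The step as a whole comes with a reaction energy in enthalpy between the minima at the two ends of the path at ωB97X-D/def2-TZVP//B3LYP-D3(BJ)/def2-SVP in the gas phase that comes to -46.7 kcal/mol.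

Now the frontier orbitals. Partner A has the HOMO of partner A at -5.5 eV at B3LYP-D3(BJ)/def2-SVP and the LUMO of partner A at -1.6 eV at B3LYP-D3(BJ)/def2-SVP. Partner B has the HOMO of partner B at -7.4 eV at B3LYP-D3(BJ)/def2-SVP and the LUMO of partner B at 0.0 eV at B3LYP-D3(BJ)/def2-SVP. Across the two partners, the gap from the HOMO of partner A to the LUMO of partner B at B3LYP-D3(BJ)/def2-SVP, 5.5 eV, is smaller than the gap from the HOMO of partner B to the LUMO of partner A at B3LYP-D3(BJ)/def2-SVP, 5.8 eV.

Next comes the geometry of the saddle point. The optimised structure has N9-C5 at 2.11 Å at the transition state. The forecast of 2.42 Å for N9-C5 came out 0.31 Å too long. The other new bond stands at N6-C2 at 2.22 Å. The forecast of 2.12 Å for N6-C2 came out 0.10 Å too short, which counts as a hit. For comparison, the product ring has N9-C5 at 1.40 Å at the product end of the path and N6-C2 at 1.44 Å. Along the path the bonds change in one stage.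

For the question of how far each bond has come, the bond orders are of Wiberg's kind, in the IAO basis and the charges are IAO charges, at B3LYP-D3(BJ)/def2-SVP. The bond order of N9-C5 at the transition state, 0.35, is larger than that of N6-C2, 0.29. The forecast that N6-C2 would be the more advanced bond at the transition state, with N9-C5 clearly longer, does not hold. Within partner A the same structure has N9-N7 with a bond order of 1.30 at the transition state and N7-N6 with a bond order of 1.28. Within partner B stands C5-C2 with a bond order of 2.46. Between the partners, partner A has given up 0.10 e of charge at the transition state, and partner B has taken up 0.10 e of charge at the transition state. Set against the two ends of the path, N9-C5 has made 32% of its change in bond order at the transition state, and N6-C2 has made 29% of its change in bond order. The two forming bonds have made 30% of their change in bond order on average. The blind forecast that the transition state would be central does not hold: the transition state is early.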